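`COc1ccc([C:3]#[N+:1][CH2-:4])cc1.CC[C:5]#[CH:9]`

The nitrile ylide `[CH2-:4][N+:1]#[C:3]c1ccc(OC)cc1` carries a para-methoxyphenyl group on C3, and N1 links C3 to the methylene end C4. As drawn, N1 bears the formal positive charge and C4 the formal negative charge. This reactant is the same in all four members. Each alkyne has a hydrogen on C9 and one group on C5: ethyl in `C#CCC`, methyl in `C#CC`, methylthio in `C#CSC` and trifluoromethyl in `C#CC(F)(F)F`. For the ethyl member, the reaction as drawn is `COc1ccc([C:3]#[N+:1][CH2-:4])cc1.CC[C:5]#[CH:9]>>CC[C:5]1=[CH:9][C:3](c2ccc(OC)cc2)=[N:1][CH2:4]1`. Two bonds form, C3-C9 and C4-C5, and no bond breaks. C9-C5 is drawn as a triple bond in the alkyne and as a double bond in the product, and N1-C3 likewise goes from a triple bond in the ylide to a double bond. The product `CC[C:5]1=[CH:9][C:3](c2ccc(OC)cc2)=[N:1][CH2:4]1` has a five-membered ring. Going round that ring from C3, one meets N1, C4, C5 and C9, and C9 is joined back to C3. The para-methoxyphenyl group stays on C3, and the varied group stays on C5, next to the methylene carbon C4.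

The four groups fall into two sets by the atom bound to C5. Ethyl, methyl and trifluoromethyl attach through carbon, and methylthio attaches through sulfur. Within the first set, ethyl and methyl consist of carbon and hydrogen alone, and trifluoromethyl has three fluorine atoms on the carbon attached to C5. Every difference therefore sits on the alkyne carbon that bonds to C4, and C9 carries the same hydrogen throughout.

From the structures one would expect the order of the barriers to depend on how the group on C5 tunes the alkyne as a partner for the dipole, and on how much room it would take up at the carbon under attack. The forecaster pictured the nitrile ylide as a strongly electron-rich dipole that would donate into the empty orbital of the alkyne. It reasoned that anything pulling electron density out of the triple bond would make the approach easier. The trifluoromethyl group was thought to do this most strongly, and the forecaster judged that it would be compact enough at C5 to keep that gain. The forecaster therefore expected that this alkyne would have the lowest barrier. The methylthio alkyne should come next, easier than a plain alkyl one and harder than the fluorinated one. The forecaster reasoned that the lone pair on sulfur would conjugate with the triple bond. Methyl and ethyl should sit highest, and the forecaster reasoned that these weak donors would make the alkyne a poorer acceptor. Between these two it expected the same electronic effect, and it argued that the extra carbon of ethyl near the forming C4-C5 bond would place methyl slightly below ethyl.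

What follows is electronic energy at ωB97M-V/def2-TZVP on geometries from B3LYP-D3(BJ)/def2-SVP in the gas phase wherever nothing else is named, with each barrier counted from the separated molecules. The blind forecast that the barriers would rise in the order the trifluoromethyl member, the methylthio member, the methyl member and the ethyl member holds as far as the calculation tells them apart: in rising order of the barrier in electronic energy above the separated molecules at ωB97M-V/def2-TZVP//B3LYP-D3(BJ)/def2-SVP in the gas phase: the trifluoromethyl member, 1.4 kcal/mol; the methylthio member, 5.2 kcal/mol; the ethyl member, 10.0 kcal/mol, and the methyl member, 10.6 kcal/mol, about the same. The four barriers cover a range of 9.2 kcal/mol between the lowest and the highest value of the barrier in electronic energy above the separated molecules at ωB97M-V/def2-TZVP//B3LYP-D3(BJ)/def2-SVP in the gas phase in the series.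

What reaction energy belongs to each member? In rising order of the reaction energy in electronic energy between the separate, relaxed molecules of the two sides at ωB97M-V/def2-TZVP//B3LYP-D3(BJ)/def2-SVP in the gas phase: the trifluoromethyl member, -103.1 kcal/mol; the methylthio member, -98.9 kcal/mol; the ethyl member, -95.4 kcal/mol, and the methyl member, -94.9 kcal/mol, about the same. Does the reaction energy go along with the barrier here? Among the four members, in every pair that differs in both, the lower barrier in electronic energy above the separated molecules at ωB97M-V/def2-TZVP//B3LYP-D3(BJ)/def2-SVP in the gas phase goes with the lower reaction energy between the separate, relaxed molecules of the two sides.

Attention now moves to the transition states. How long is C3-C9 at the transition state in each member? In rising order of the length of C3-C9 at the transition state: the methylthio member, 2.39 Å; the methyl member, 2.44 Å, and the ethyl member, 2.45 Å, about the same; the trifluoromethyl member, 2.51 Å. Does the C3-C9 distance at the transition state go along with the barrier? Among the four members, in three of the five pairs that differ in both, the lower barrier in electronic energy above the separated molecules at ωB97M-V/def2-TZVP//B3LYP-D3(BJ)/def2-SVP in the gas phase goes with the longer C3-C9 distance at the transition state, in the other two with the shorter: the two do not go one way together.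

Bond orders offer a second view of the same saddle points. The bond orders are of Wiberg's kind, in the IAO basis, at B3LYP-D3(BJ)/def2-SVP. On this measure, the transition state is early in all four members. How far have the two forming bonds come in each member? The two forming bonds have made 19% of their change in bond order on average at the transition state of the ethyl member, and the two forming bonds have made 19% of their change in bond order on average at the transition state of the methyl member. The two forming bonds have made 17% of their change in bond order on average at the transition state of the methylthio member, and the two forming bonds have made 15% of their change in bond order on average at the transition state of the trifluoromethyl member.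

Each forming bond can also be read on its own. C3-C9 stands at 19% of its change in bond order at the transition state of the methylthio member, and C4-C5 stands at 15% of its change in bond order. C3-C9 stands at 16% of its change in bond order at the transition state of the trifluoromethyl member, and C4-C5 stands at 15% of its change in bond order. The two alkyl members have a fact of their own: at the transition state of the methyl member, C4-C5 and C3-C9 are about equally far along, and C4-C5 and C3-C9 are about equally far along at the transition state of the ethyl member. How evenly do the two bonds change across the four members? In rising order of the synchronicity at the transition state: the methylthio member, 0.87; the trifluoromethyl member, 0.94, and the ethyl member, 0.97, and the methyl member, 0.97, about the same.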